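Let us look at what the drawing gives us. The ketene `CC(C)[CH:6]=[C:7]=O` carries an isopropyl group on C6, and C7 next to it holds the terminal oxygen. The aldehyde `CC(C)[CH:9]=[O:1]` carries an isopropyl group on C9, which is double-bonded to O1. The product `CC(C)[C@H:9]1[O:1][C:7](=O)[C@H:6]1C(C)C` holds a four-membered ring. Its ring atoms are C6, C7, O1 and C9, and an isopropyl group sits on C6 and on C9. Two bonds form, C6-C9 and C7-O1. C6-C7 drops to a single bond, and C9-O1 drops to a single bond.

The forecaster reasoned that the aldehyde oxygen would be a weak nucleophile with no Lewis acid at hand. It expected the two isopropyl groups to cost energy as they approach. For the overall energy, the forecaster reasoned that two pi bonds would be traded for two sigma bonds. It reasoned that the four-membered ring would take back part of that gain.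

Before any number we fix our terms. Unless something else is named, an energy here is an electronic energy at ωB97M-V/def2-TZVP on geometries from B3LYP-D3(BJ)/def2-SVP in the gas phase, and a barrier is counted from the separated molecules. For this saddle point the calculation finds a 23.1 kcal/mol barrier in electronic energy above the separated molecules at ωB97M-V/def2-TZVP//B3LYP-D3(BJ)/def2-SVP in the gas phase. On the height of the climb, the blind forecast of 31.0 kcal/mol for the barrier in electronic energy above the separated molecules at ωB97M-V/def2-TZVP//B3LYP-D3(BJ)/def2-SVP in the gas phase was 7.9 kcal/mol too high. Across the whole step we arrive at a -32.2 kcal/mol reaction energy in electronic energy between the separate, relaxed molecules of the two sides at ωB97M-V/def2-TZVP//B3LYP-D3(BJ)/def2-SVP in the gas phase. The blind forecast of -25.0 kcal/mol for the reaction energy in electronic energy between the separate, relaxed molecules of the two sides at ωB97M-V/def2-TZVP//B3LYP-D3(BJ)/def2-SVP in the gas phase was 7.2 kcal/mol too high.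

Now we walk through the kinds of energy for the same saddle point. The first stop is a 24.6 kcal/mol barrier in electronic energy with zero-point energy above the separated molecules at ωB97M-V/def2-TZVP//B3LYP-D3(BJ)/def2-SVP in the gas phase. The enthalpy of activation is the enthalpy of the saddle point minus that of the separated molecules at a given temperature, with the thermal terms included. The next stop is a 24.0 kcal/mol barrier in enthalpy above the separated molecules at ωB97M-V/def2-TZVP//B3LYP-D3(BJ)/def2-SVP in the gas phase. Then we write down a 37.4 kcal/mol barrier in free energy (harmonic, 1 atm) above the separated molecules at ωB97M-V/def2-TZVP//B3LYP-D3(BJ)/def2-SVP in the gas phase. The low modes enter with a 38.0 kcal/mol barrier in free energy (low modes after Grimme, 1 atm) above the separated molecules at ωB97M-V/def2-TZVP//B3LYP-D3(BJ)/def2-SVP in the gas phase. The standard state comes next, and the board shows a 35.5 kcal/mol barrier in free energy (harmonic, 1 M) above the separated molecules at ωB97M-V/def2-TZVP//B3LYP-D3(BJ)/def2-SVP in the gas phase. Our last entry here is a 36.1 kcal/mol barrier in free energy (low modes after Grimme, 1 M) above the separated molecules at ωB97M-V/def2-TZVP//B3LYP-D3(BJ)/def2-SVP in the gas phase.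

Now we hold the geometries still and change the method. With the saddle point and the minima on both sides kept as optimised at B3LYP-D3(BJ)/def2-SVP, the barrier in electronic energy above the separated molecules in the gas phase comes to 19.9 kcal/mol at B3LYP-D3(BJ)/def2-SVP, 24.3 kcal/mol at B3LYP/6-31G(d), 18.0 kcal/mol at PBE0-D3(BJ)/def2-SVP, 25.0 kcal/mol at ωB97X-D/def2-TZVP and 23.1 kcal/mol at ωB97M-V/def2-TZVP. Each method can also be set against the one that made the geometries. Going from B3LYP-D3(BJ)/def2-SVP to B3LYP/6-31G(d)//B3LYP-D3(BJ)/def2-SVP, in electronic energy in the gas phase, raises the barrier, counted from the separated molecules, by 4.4 kcal/mol. Likewise, going from B3LYP-D3(BJ)/def2-SVP to PBE0-D3(BJ)/def2-SVP//B3LYP-D3(BJ)/def2-SVP, in electronic energy in the gas phase, lowers the barrier, counted from the separated molecules, by 1.9 kcal/mol. And going from B3LYP-D3(BJ)/def2-SVP to ωB97X-D/def2-TZVP//B3LYP-D3(BJ)/def2-SVP, in electronic energy in the gas phase, raises the barrier, counted from the separated molecules, by 5.1 kcal/mol.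

Solvent comes last. Going from the gas phase to a conductor-like polarizable continuum model of acetonitrile at B3LYP-D3(BJ)/def2-SVP, in electronic energy, moves the barrier, counted from the separated molecules, by 0.7 kcal/mol, which counts as about the same. Next on the board, going from the gas phase to the SMD (solvation model based on density) continuum model of acetonitrile at B3LYP-D3(BJ)/def2-SVP, in electronic energy, moves the barrier, counted from the separated molecules, by 0.7 kcal/mol, which counts as about the same. Then, going from the gas phase to a conductor-like polarizable continuum model of toluene at B3LYP-D3(BJ)/def2-SVP, in electronic energy, moves the barrier, counted from the separated molecules, by 0.4 kcal/mol, which counts as about the same. And finally, going from the gas phase to the SMD (solvation model based on density) continuum model of toluene at B3LYP-D3(BJ)/def2-SVP, in electronic energy, moves the barrier, counted from the separated molecules, by 0.9 kcal/mol, which counts as about the same.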